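Seeing the two reactants, the forecaster thought of a group transfer in a ring of six atoms. The reactants are `[H]/[N:6]=[C:5](N)/[C:8](C)=[CH:9]\C` and ethane, `C[CH3:2]`, and the product is the single molecule `C[CH:9]([C:8](C)=[C:5](N)[NH2:6])[CH2:2]C`. Read off the drawings, C9-C2 forms, N6-H2 forms and C2-H2 breaks. In the same drawings C5-N6 drops to a single bond, C5-C8 rises to a double bond and C9-C8 drops to a single bond. The six reacting atoms are H2, C2, C9, C8, C5 and N6.

The forecaster reasoned that the hard part would be the bond from carbon to hydrogen in ethane. It thought this bond strong, unpolarised and helped by no neighbouring group. It reasoned that C2 would have to take on carbanion-like character with no stabilisation from its methyl group. To the forecaster the imine nitrogen should be a good receiver of hydrogen, helped by the amino group on C5. The forecaster argued that the same amino group would push electron density toward C9 (a mistake, as the group donates toward N6 and only weakens the imine's pull on C9) and that this should make C9 a poor partner for an alkyl carbon. On the barrier it therefore expected a value typical of alkane additions to dienes. For the look of the saddle point the forecaster pictured C2-H2 stretched but not broken, and it expected N6-H2 to be noticeably long there.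

Now to what the calculation gives, geometry to begin with. The ring of six atoms at the saddle point shows 2.44 Å for C9-C2 and 1.19 Å for N6-H2 and 1.55 Å for C2-H2 at the transition state. To judge the bonds by something other than distance a convention is needed: bond orders are Wiberg bond orders in the IAO basis and charges are IAO charges, at B3LYP-D3(BJ)/def2-SVP on the data set's geometries. On the hydrogen that changes hands: C2-H2 has made 67% of its change in bond order at the transition state, and N6-H2 has made 63% of its change in bond order. On the new bond between the two carbon atoms: C9-C2 has made 32% of its change in bond order. The calculation puts the two side by side: C2-H2 is further along than C9-C2 at the transition state. For the three bonds as a group, on average the three forming and breaking bonds stand at 54% of their change in bond order at the transition state. The calculation also gives a synchronicity of 0.80 at the transition state. The charges there show C2 with a charge of -0.45 e at the transition state and C9 with a charge of -0.06 e.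

Next come the energies, and their convention is this: what follows is electronic energy at B3LYP-D3/TZVP in the gas phase wherever nothing else is named, with each barrier counted from the separate reactants, each as the data set optimised it on its own. The RGD1 data set gives the energies, at B3LYP-D3/TZVP; ours, on the set's geometries, are the bond orders and charges, at B3LYP-D3(BJ)/def2-SVP; the set assigned the saddle point to this reaction with a trained classifier, and it reports no path followed from it at a DFT level. For the forward direction the calculation gives a 54.2 kcal/mol barrier in electronic energy at B3LYP-D3/TZVP in the gas phase (above the separate reactants, each as the data set optimised it on its own). Between the two sides it gives a reaction energy of -7.5 kcal/mol in electronic energy at B3LYP-D3/TZVP in the gas phase (between the molecules of the two sides, each as the data set optimised it on its own). For the way back it gives a 61.8 kcal/mol reverse barrier in electronic energy at B3LYP-D3/TZVP in the gas phase (above the product as the data set optimised it on its own).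

That leaves the verdicts, item by item. On the height of the climb: the blind forecast of 58.0 kcal/mol for the barrier in electronic energy at B3LYP-D3/TZVP in the gas phase (above the separate reactants, each as the data set optimised it on its own) came out 3.8 kcal/mol too high. On the place of the saddle point between the two sides: the blind forecast that the transition state would be central holds: the saddle point is central. On the bond from nitrogen to hydrogen: the blind forecast of 1.30 Å for N6-H2 at the transition state came out 0.11 Å too long, which counts as a hit. On the bond from carbon to hydrogen: the forecast of 1.45 Å for C2-H2 came out 0.10 Å too short, which counts as a hit.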